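`CC(=O)OC[C@H]1[C@H](C)[C@H:6]2[C:7](=O)[O:1][C@@H:9]1[CH:4]=[CH:8]2>>O=[C:7]=[O:1].CC(=O)OC[C@H]1[C@H](C)[CH:6]=[CH:8][CH:4]=[CH:9]1`

`CCOC(=O)[C@@H]1[C@@H](C)[C@@H:6]2[C:7](=O)[O:1][C@H:9]1[CH:4]=[CH:8]2>>O=[C:7]=[O:1].CCOC(=O)[C@@H]1[C@@H](C)[CH:6]=[CH:8][CH:4]=[CH:9]1`

Read from left to right, both reactions drawn here are of one class: each is a retro-Diels-Alder loss of carbon dioxide from the bicyclic adduct of a 2-pyrone and an alkene.

The single change between the two structures is one substituent on the saturated bridge: a carbon of that bridge carries an acetoxymethyl group in the acetoxymethyl member and an ethoxycarbonyl group in the ethoxycarbonyl member. In the acetoxymethyl member, a methylene carbon links the ring to the oxygen of an acetate. In the ethoxycarbonyl member, the carbonyl carbon of an ethyl ester is bonded straight to the ring. The rest of the constitution is the same.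

Each molecule is a bicycle with bridgeheads C6 and C9, joined by three two-atom bridges. One is the lactone unit O1-C7, with C7 as its carbonyl carbon and O1 bonded to C9. One is the alkene C8-C4, with C8 on C6 and C4 on C9. The third is the saturated pair of unlabelled carbons.

In both reactions two bonds break, C6-C7 and C9-O1, and none forms. C7 and O1 leave as carbon dioxide, in which O1-C7 rises to a double bond. In the remaining ring, C6-C8 and C4-C9 each rise to a double bond, and C8-C4 drops to a single bond.

The varied group stands on a carbon that neither gains nor loses a bond. That carbon is bonded to C9, which places the group next to a reacting atom. A methyl group stands on the other saturated carbon, which is bonded to C6.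

The products are carbon dioxide in both reactions and a cyclohexadiene. This diene is a six-membered carbocycle with two adjacent saturated carbons, one bearing the methyl group and the other bearing the varied group.

Two barriers that lie 1.0 kcal/mol or less apart count as too close to call; every barrier below is an electronic energy in the gas phase; both levels use one set of geometries, optimised at B3LYP-D3(BJ)/def2-SVP; the two barriers have the same kind of zero: the reactant at its lowest located minimum.

For the acetoxymethyl member the barrier at B3LYP-D3(BJ)/def2-SVP is 34.3 kcal/mol, for the ethoxycarbonyl member it is 31.1 kcal/mol, a gap of 3.2 kcal/mol with the ethoxycarbonyl member as the lower.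

At ωB97M-V/def2-TZVP the calculation gives 40.0 kcal/mol for the acetoxymethyl member and 38.4 kcal/mol for the ethoxycarbonyl member; the ethoxycarbonyl member's is the lower by 1.6 kcal/mol.

The change from B3LYP-D3(BJ)/def2-SVP to ωB97M-V/def2-TZVP moves the acetoxymethyl member's barrier by +5.7 kcal/mol and the ethoxycarbonyl member's by +7.3 kcal/mol; taken as the ethoxycarbonyl member's barrier less the acetoxymethyl member's, the gap is -3.2 kcal/mol at B3LYP-D3(BJ)/def2-SVP and -1.6 kcal/mol at ωB97M-V/def2-TZVP, a move of 1.6 kcal/mol.

Over 115 counted pairs, made of 117 reactions of this class, a single barrier moves by a median of 7.0 kcal/mol, the gap of a pair by a median of 0.2 kcal/mol, signs left aside; eight of ten gaps stay within 0.4 kcal/mol; 26 of the pairs have a gap that is called at B3LYP-D3(BJ)/def2-SVP: at ωB97M-V/def2-TZVP the order is kept in 19 of these, turned round in none and too close to call in 7; this pair is among those counted.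

As for a further pair of this class, the gap at ωB97M-V/def2-TZVP is estimated as the gap at B3LYP-D3(BJ)/def2-SVP, plus or minus 0.4 kcal/mol in eight cases of ten; a single barrier is another matter: its median move, 7.0 kcal/mol, is at least twice the gap's, 0.2 kcal/mol; the 0.4 kcal/mol comes from the spread of the gaps' moves and says nothing of the error of either level.

This pair's own move of the gap, 1.6 kcal/mol, lies beyond the 0.4 kcal/mol that covers eight cases of ten; and the order stands: the lower barrier is the ethoxycarbonyl member's at B3LYP-D3(BJ)/def2-SVP and at ωB97M-V/def2-TZVP.

How often such an estimate holds was counted on some computed cases of the class; for further cases it may hold less often.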